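I have one drawing to read: `COC(=O)[C:2](=[O:6])[CH2:9][SiH:1](C)C>>COC(=O)[C:2]([O:6][SiH:1](C)C)=[CH2:9]`.

The forecaster pictured the migrating silicon passing through a ring of Si1, C9, C2 and O6. Silicon would have to hold the departing carbon and the arriving oxygen at once. The forecaster reasoned that a tetrahedral silicon should bend toward a trigonal bipyramid to do that.

I read the drawing for myself now. C2 carries the ester group and the ketone oxygen O6. C9 is a methylene group joined to C2 and to Si1. Si1 carries two methyl groups and a hydrogen. Si1-O6 forms and Si1-C9 breaks. C2-O6 drops to a single bond and C9-C2 rises to a double bond.

As drawn, from left to right, this step is a 1,3-shift of a silyl group from carbon to oxygen.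

Back to the forecast, group by group. The forecaster reasoned that the two methyl groups and the hydrogen on Si1 would leave silicon electrophilic, and that this should help the oxygen approach. The forecaster argued that the ester on C2 would pull electron density out of the ketone. O6 should then be a weaker donor toward silicon, and that should work against the new bond. The forecaster reasoned that the same ester would conjugate with the new carbon-carbon double bond. That should stabilise the product and make the step downhill. The forecaster guessed a barrier from the downhill step and the bending of silicon.

The geometry came next in that reasoning. The breaking bond should be stretched well beyond a normal single bond. The forming bond should still be long, somewhere between a full bond and a weak contact. The forecaster reasoned that both bonds would stand about midway, and that the downhill pull would shift the structure only mildly toward the reactant. The forecaster concluded that the transition state would be central.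

Now I go to the calculation, one question at a time. I need a true saddle point. This one carries a single imaginary frequency of 460i cm-1. The path runs in one stage.

I take the breaking bond. I note Si1-C9 at 1.92 Å at the reactant end of the path. Next comes Si1-C9 at 2.28 Å at the transition state, and the forecast of 2.30 Å for Si1-C9 came out 0.02 Å too long, which counts as a hit.

The new bond is my next question. The path ends with Si1-O6 at 1.70 Å at the product end of the path. The optimised saddle point has Si1-O6 at 2.01 Å at the transition state: the forecast of 2.02 Å for Si1-O6 came out 0.01 Å too long, which counts as a hit.

I move from distances to bonding. Bond orders are Wiberg bond orders in the IAO basis and charges are IAO charges, at B3LYP-D3(BJ)/def2-SVP. The saddle point holds an Si1-O6 bond order of 0.40 at the transition state and an Si1-C9 bond order of 0.37. The carbon-oxygen frame shows a C9-C2 bond order of 1.38 and a C2-O6 bond order of 1.41.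

How far have the bonds come? Si1-O6 has made 51% of its change in bond order, and Si1-C9 has made 55% of its change in bond order. The two forming and breaking bonds have made 53% of their change in bond order on average. The blind forecast that the transition state would be central holds: this is a central transition state. Si1-C9 and Si1-O6 are about equally far along at the transition state.

How does the motion divide? Si1-C9 makes up 67% of the stretching of the two forming and breaking bonds in the imaginary mode, and Si1-O6 makes up 33% of the stretching of the two forming and breaking bonds in the imaginary mode.

I set the charges side by side. Oxygen comes with -0.37 e on O6 at the reactant end of the path and -0.47 e on O6 at the transition state. Then I read -0.57 e on C9 at the reactant end of the path and -0.51 e on C9 at the transition state. Silicon shows 0.98 e on Si1 at the reactant end of the path and 1.05 e on Si1 at the transition state.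

Now I want the energies. The level is ωB97M-V/def2-TZVP//B3LYP-D3(BJ)/def2-SVP in the gas phase and the energies are given in free energy (low modes after Grimme, 1 M), unless something else is named; a barrier is counted from the reactant at its lowest located minimum. For the step as a whole I write down a reaction energy in free energy (low modes after Grimme, 1 M) between the separate, relaxed molecules of the two sides at ωB97M-V/def2-TZVP//B3LYP-D3(BJ)/def2-SVP in the gas phase that comes to -14.1 kcal/mol.

Does a continuum medium matter to the climb? Going from the gas phase to the SMD (solvation model based on density) continuum model of acetonitrile at B3LYP-D3(BJ)/def2-SVP, in electronic energy, moves the barrier, counted from the reactant at its lowest located minimum, by 0.9 kcal/mol, which counts as about the same. Going from the gas phase to the SMD (solvation model based on density) continuum model of toluene at B3LYP-D3(BJ)/def2-SVP, in electronic energy, moves the barrier, counted from the reactant at its lowest located minimum, by 0.7 kcal/mol, which counts as about the same.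

One number remains, the climb itself. The barrier in free energy (low modes after Grimme, 1 M) above the reactant at its lowest located minimum in the gas phase, always with the saddle point and the minima on both sides as optimised at B3LYP-D3(BJ)/def2-SVP, comes to 35.5 kcal/mol at B3LYP-D3(BJ)/def2-SVP, 34.2 kcal/mol at B3LYP/6-31G(d), 32.2 kcal/mol at PBE0-D3(BJ)/def2-TZVP, 35.1 kcal/mol at ωB97X-D/def2-TZVP and 32.3 kcal/mol at ωB97M-V/def2-TZVP. The blind forecast of 32.0 kcal/mol for the barrier in free energy (low modes after Grimme, 1 M) above the reactant at its lowest located minimum at ωB97M-V/def2-TZVP//B3LYP-D3(BJ)/def2-SVP in the gas phase came out 0.3 kcal/mol too low, which counts as a hit.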